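Which bonds have to be made and broken in `CC(=O)c1ccc(/[CH:3]=[CH:9]\[CH2:6][N:2]=[N+:7]=[N-:4])cc1>>CC(=O)c1ccc([C@H:3]([CH:9]=[CH2:6])[N:4]=[N+:7]=[N-:2])cc1`? N4-C3 forms and N2-C6 breaks.

The step drawn here, read from left to right, is a [3,3]-sigmatropic shift of an allylic azide (Winstein rearrangement).

What is the molecule on the left? It is an azide on an open chain of three carbons, C6, C9 and C3. C6 holds the azide through N2, and the nitrogens run N2, N7, N4. N7 bears the formal positive charge. N4, at the free end, bears the formal negative charge.

What is the molecule on the right? It is again an azide on the same three carbons, now held through N4 at C3. The free end of the nitrogen chain is N2, which bears the formal negative charge here, and N4 bears none. The carbons C9 and C6 make up a vinyl group, with C6 as its methylene end.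

What becomes of the bonds between the carbons? C6-C9 rises to a double bond, and C9-C3 drops to a single bond.

What sits at the reacting carbons? C6 is a methylene carbon, with two hydrogens as its only substituents. C3 carries one hydrogen and a benzene ring, and that ring has an acetyl group in the para position. On the right, C3 has four different groups: the hydrogen, the ring, C9 and N4. It is drawn as a stereocentre with one defined configuration.

Reaction energies are differences between the reactant and the product, each at its lowest located minimum; all energies are electronic energies in the gas phase; the geometries come from B3LYP-D3(BJ)/def2-SVP and stay the same at both levels.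

At B3LYP-D3(BJ)/def2-SVP this step's reaction energy is 3.1 kcal/mol; at ωB97M-V/def2-TZVP it is 0.9 kcal/mol: the reaction energy shifts by -2.2 kcal/mol.

Within the class, over 108 counted steps, the shift has its median at -1.6 kcal/mol; -2.5 kcal/mol to -0.5 kcal/mol holds eight of ten; among those counted, this step lies inside that span.

As to a further step of the class, the class's rule gives its reaction energy at ωB97M-V/def2-TZVP as the one at B3LYP-D3(BJ)/def2-SVP less 1.6 kcal/mol, give or take 1.1 kcal/mol, that span's farthest reach from its median; what the margin covers is the shift's spread among the counted steps, not the error of either level.

Worked on this step, 3.1 kcal/mol less 1.6 kcal/mol makes 1.5 kcal/mol; the calculation at ωB97M-V/def2-TZVP has 0.9 kcal/mol, a gap of 0.6 kcal/mol, inside the margin.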